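`COC(=O)[C@@]1(NC(C)=O)C[C@@H:2]2[N:1]=[N:6][C@H:7]1[CH:5]=[N:9]2`

A: C7 and C2 are the two bridgeheads of the bicyclic reactant. Each carries one end of the two-nitrogen bridge, N6 on C7 and N1 on C2. C7 also holds C5 and the quaternary carbon that bears the ester and acetamide groups. C2 also holds N9 and a methylene group.

B: And what links C5 and N9?

A: A double bond, N9-C5, which makes the third bridge. The step as drawn is `COC(=O)[C@@]1(NC(C)=O)C[C@@H:2]2[N:1]=[N:6][C@H:7]1[CH:5]=[N:9]2>>COC(=O)[C@@]1(NC(C)=O)C[CH:2]=[N:9][CH:5]=[CH:7]1.[N:6]#[N:1]`.

A: As drawn, from left to right, this step is a retro-Diels-Alder loss of dinitrogen from the bridged adduct of an azine and an alkene or allene.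

B: Which bonds change?

A: C7-N6 and N1-C2 break. In the ring that remains, N9-C5 drops to a single bond, while C2-N9 and C7-C5 rise to double bonds. In the departing dinitrogen, N1-N6 rises to a triple bond.

B: What would one forecast from the structures alone?

A: The forecaster reasoned that the triple bond of dinitrogen would drive the reaction energy negative. It thought that conjugation in the remaining ring would add to that drive. It reasoned that the quaternary carbon would cap the gain. For the barrier, the forecaster assumed that both bonds would break in one allowed cyclic transition state. It reasoned that the N9-C5 double bond would prepare the ring for conjugation and that the ring nitrogen would ease the barrier. It judged that the ester and acetamide groups would have only a small effect.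

B: Now the energies.

A: For all of them, unless something else is named, barriers are counted from the reactant at its lowest located minimum and given in electronic energy, in the gas phase, at ωB97M-V/def2-TZVP//B3LYP-D3(BJ)/def2-SVP. The calculation gives a 10.9 kcal/mol barrier above the reactant at its lowest located minimum, in electronic energy at ωB97M-V/def2-TZVP//B3LYP-D3(BJ)/def2-SVP in the gas phase.

B: The blind forecast of 21.0 kcal/mol for the barrier in electronic energy above the reactant at its lowest located minimum at ωB97M-V/def2-TZVP//B3LYP-D3(BJ)/def2-SVP in the gas phase was 10.1 kcal/mol too high. What happens as the vibrations come in?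

A: Zero-point energy brings a 9.0 kcal/mol barrier above the reactant at its lowest located minimum, in electronic energy with zero-point energy at ωB97M-V/def2-TZVP//B3LYP-D3(BJ)/def2-SVP in the gas phase. With enthalpy the step has a 9.2 kcal/mol barrier above the reactant at its lowest located minimum, in enthalpy at ωB97M-V/def2-TZVP//B3LYP-D3(BJ)/def2-SVP in the gas phase. Free energy shows an 8.9 kcal/mol barrier above the reactant at its lowest located minimum, in free energy (harmonic, 1 atm) at ωB97M-V/def2-TZVP//B3LYP-D3(BJ)/def2-SVP in the gas phase.

B: And the soft vibrations?

A: The treatment of low modes after Grimme gives each vibration an entropy between that of a harmonic oscillator and that of a free rotor, closer to the rotor the softer the vibration, while zero-point energy and enthalpy stay harmonic. That treatment yields an 8.8 kcal/mol barrier above the reactant at its lowest located minimum, in free energy (low modes after Grimme, 1 atm) at ωB97M-V/def2-TZVP//B3LYP-D3(BJ)/def2-SVP in the gas phase.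

B: And the standard state?

A: The harmonic treatment shows an 8.9 kcal/mol barrier above the reactant at its lowest located minimum, in free energy (harmonic, 1 M) at ωB97M-V/def2-TZVP//B3LYP-D3(BJ)/def2-SVP in the gas phase. The low-mode treatment shows an 8.8 kcal/mol barrier above the reactant at its lowest located minimum, in free energy (low modes after Grimme, 1 M) at ωB97M-V/def2-TZVP//B3LYP-D3(BJ)/def2-SVP in the gas phase.

B: And the other starting point?

A: The path itself begins at a minimum of its own, which gives a 10.0 kcal/mol barrier above the minimum at the reactant end of the path, in electronic energy at ωB97M-V/def2-TZVP//B3LYP-D3(BJ)/def2-SVP in the gas phase.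

B: Where does the step lead?

A: The path has a reaction energy of -37.8 kcal/mol between the minima at the two ends of the path, in electronic energy at ωB97M-V/def2-TZVP//B3LYP-D3(BJ)/def2-SVP in the gas phase. The geometry method has a reaction energy of -35.6 kcal/mol between the minima at the two ends of the path, in electronic energy at B3LYP-D3(BJ)/def2-SVP in the gas phase. The separated products have a reaction energy of -34.7 kcal/mol between the separate, relaxed molecules of the two sides, in electronic energy at ωB97M-V/def2-TZVP//B3LYP-D3(BJ)/def2-SVP in the gas phase. The blind forecast of -52.0 kcal/mol for the reaction energy in electronic energy between the separate, relaxed molecules of the two sides at ωB97M-V/def2-TZVP//B3LYP-D3(BJ)/def2-SVP in the gas phase was 17.3 kcal/mol too low.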